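How do I read this step, and what barrier do I allow for the next one of its kind?

Start with the groups on the reacting atoms, as drawn: `CC(C)(C(F)(F)F)[C:8]#[CH:7].C1CO[BH:3]O1>>CC(C)(C(F)(F)F)/[CH:8]=[CH:7]/[B:3]1OCCO1`. The step drawn here, read from left to right, is a hydroboration of an alkyne by a free monomeric borane, boron and hydrogen adding to one side over four centres.

The alkyne is terminal: C7 carries one hydrogen, and C8 is bonded to a quaternary carbon that bears two methyl groups and a trifluoromethyl group. The borane is a five-membered ring of boron, two oxygens and two methylene carbons; B3 is bonded to both ring oxygens and to H3, its one hydrogen. Two bonds form, C7-B3 at the terminal carbon and C8-H3 at the internal one, and the B3-H3 bond breaks. The product is an alkene, with C7-C8 drawn double where the alkyne has it triple, and the boron ring and the quaternary carbon stand trans across it.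

Geometries from B3LYP-D3(BJ)/def2-SVP; on them electronic energies in the gas phase, barriers from the separated molecules. The barrier of this step: 31.4 kcal/mol at B3LYP-D3(BJ)/def2-SVP; 36.6 kcal/mol at B3LYP-D3(BJ)/def2-TZVP; the move, +5.2 kcal/mol. Of its class 67 steps are computed alike: for them that move has a median of +4.1 kcal/mol, and eight of ten lie between +3.5 kcal/mol and +5.6 kcal/mol: this step lies inside that span. Take the barrier at B3LYP-D3(BJ)/def2-SVP of a next step computed alike and add the median of its class; the barrier at B3LYP-D3(BJ)/def2-TZVP should lie within 1.5 kcal/mol of that: it held in eight of ten or more of these steps. Left as it stands, this step's 31.4 kcal/mol at B3LYP-D3(BJ)/def2-SVP lies 5.2 kcal/mol from its barrier at B3LYP-D3(BJ)/def2-TZVP; adding the median gives 35.5 kcal/mol and leaves 1.1 kcal/mol: within the allowance. The 67 steps counted do not include this step.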